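`COC(=O)C[N:5]=[N+:4]=[N-:2].FC(F)(F)C[C:1]#[CH:6]`

I start with what I can see in the drawing, the way I would with any pair of coupling partners. The azide is the same in all four members: `COC(=O)C[N:5]=[N+:4]=[N-:2]`. A methylene carrying the ester group is bonded to N5, N4 sits in the middle of the azide, and N2 at the far end carries nothing at all. The other partner is always a terminal alkyne. Its end carbon, C6, bears a hydrogen, and its inner carbon, C1, bears a methylene. That methylene is where the members part ways.

With labels on, the first member as drawn is `COC(=O)C[N:5]=[N+:4]=[N-:2].FC(F)(F)C[C:1]#[CH:6]>>COC(=O)C[n:5]1[n:4][n:2][cH:6][c:1]1CC(F)(F)F`. Two bonds form, N5-C1 and N2-C6, and the reacting atoms form a ring of five atoms at the transition state. The C1-C6 triple bond ends up inside the new ring. The product `COC(=O)C[n:5]1[n:4][n:2][cH:6][c:1]1CC(F)(F)F` is a five-membered ring holding three nitrogens and two carbons. In that ring N5 and C1 are neighbours, with the ester methylene on N5 and the other methylene on C1. C6 keeps its hydrogen.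

Now for the part that changes. In every member the methylene on C1 stands between it and the reacting atoms. In the trifluoromethyl member the alkyne is `C#CCC(F)(F)F`, with three fluorines on a carbon bonded to that methylene. In the oxazol-2-yl member it is `C#CCc1ncco1`. Here a five-membered ring hangs on the methylene through the ring carbon that lies between its oxygen and its nitrogen. In the fluoro member, `C#CCF`, one fluorine is bonded straight to the methylene. In the difluoromethyl member, `C#CCC(F)F`, two fluorines share a carbon bonded to the methylene. That gives three members carrying fluorine and one carrying a ring.

From these drawings alone, a forecaster expected the varied group to act mainly by its pull on electrons through the methylene. The forecaster reasoned that the azide end attacks the alkyne, and that anything draining electrons from the alkyne should help. Fluorines were expected to add up with their number. The trifluoromethyl member should therefore have the lowest barrier, and the difluoromethyl member should come next. The forecaster mistakenly took a lone fluorine to pull the least of the three; bonded straight to the methylene, it pulls at least as hard as either of the other two groups. The forecaster reasoned, probably wrongly, that the oxazol-2-yl group would pull about as hard as a lone fluorine, whose inductive pull is likely the stronger. It also reasoned that the flat ring could make helpful contacts with the azide and the ester. The oxazol-2-yl member should therefore edge out the fluoro member and still trail the two members with several fluorines.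

Energies come in at this point, and here the level is ωB97M-V/def2-TZVP//B3LYP-D3(BJ)/def2-SVP in the gas phase, energies are told in electronic energy and a barrier is measured from the separated molecules, save where something else is named.

Now the four barriers. The blind forecast that the barriers would rise in the order the trifluoromethyl member, the difluoromethyl member, the oxazol-2-yl member and the fluoro member does not hold: in rising order of the barrier in electronic energy above the separated molecules at ωB97M-V/def2-TZVP//B3LYP-D3(BJ)/def2-SVP in the gas phase: the oxazol-2-yl member, 15.0 kcal/mol; the fluoro member, 17.7 kcal/mol; the difluoromethyl member, 19.3 kcal/mol, and the trifluoromethyl member, 19.3 kcal/mol, about the same. The series spans a range of 4.3 kcal/mol between the lowest and the highest value of the barrier in electronic energy above the separated molecules at ωB97M-V/def2-TZVP//B3LYP-D3(BJ)/def2-SVP in the gas phase in the series.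

Next I want to know how far the two new bonds have come at the top of the climb. By bond order is meant the Wiberg bond order in the IAO basis, by charge the IAO charge, at B3LYP-D3(BJ)/def2-SVP. The transition state is early in all four members.

I go through the members one at a time, in the order I drew them. N5-C1 stands at 21% of its change in bond order at the transition state of the trifluoromethyl member, and N2-C6 stands at 23% of its change in bond order. N2-C6 and N5-C1 are about equally far along at the transition state of the trifluoromethyl member.

The ring-bearing member comes next. N5-C1 stands at 21% of its change in bond order at the transition state of the oxazol-2-yl member, and N2-C6 stands at 24% of its change in bond order. N2-C6 and N5-C1 are about equally far along at the transition state of the oxazol-2-yl member.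

Then comes the member with one fluorine. N5-C1 stands at 21% of its change in bond order at the transition state of the fluoro member, and N2-C6 stands at 24% of its change in bond order. At the transition state of the fluoro member, N2-C6 and N5-C1 are about equally far along.

For the last member the two values stand as they are: N5-C1 stands at 20% of its change in bond order at the transition state of the difluoromethyl member, and N2-C6 stands at 24% of its change in bond order.

The same contact can also be read as a plain distance. The optimised structures have N2-C6 measuring 2.15 Å at the transition state of the trifluoromethyl member and N2-C6 measuring 2.12 Å at the transition state of the oxazol-2-yl member. The other two have N2-C6 measuring 2.13 Å at the transition state of the fluoro member and N2-C6 measuring 2.12 Å at the transition state of the difluoromethyl member.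

C1 is the reacting atom joined to the methylene that bears the varied group. The next thing to ask of each member is the charge on that carbon. The calculation has -0.02 e on C1 at the transition state of the trifluoromethyl member and 0.00 e on C1 at the transition state of the oxazol-2-yl member. Beside these stand -0.03 e on C1 at the transition state of the fluoro member and 0.00 e on C1 at the transition state of the difluoromethyl member.

Now the reaction energies, from the two separate partners to the finished ring. In rising order of the reaction energy in electronic energy between the separate, relaxed molecules of the two sides at ωB97M-V/def2-TZVP//B3LYP-D3(BJ)/def2-SVP in the gas phase: the oxazol-2-yl member, -78.2 kcal/mol, and the fluoro member, -77.7 kcal/mol, about the same; the trifluoromethyl member, -76.5 kcal/mol, and the difluoromethyl member, -76.3 kcal/mol, about the same.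

Does the reaction energy go along with the barrier here?

Among the four members, in every pair that differs in both, the lower barrier in electronic energy above the separated molecules at ωB97M-V/def2-TZVP//B3LYP-D3(BJ)/def2-SVP in the gas phase goes with the lower reaction energy between the separate, relaxed molecules of the two sides; in one further pair the barrier differs though the reaction energy does not.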